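`C=[C:5]([N:7]=[CH2:3])[NH:6][C:8](=C)C`

Question: how does the isopropenyl carbon C8 pass from N6 to N7 in `C=[C:5]([N:7]=[CH2:3])[NH:6][C:8](=C)C`, where on the path does the transition state lie, and how high is the barrier?

Start with the drawn reactant. The central carbon C5 bears a terminal methylene group and both nitrogens. N7 is an imine nitrogen, doubly bonded to the methylene carbon C3. N6 carries one hydrogen and C8. C8 is the inner carbon of an isopropenyl group, with a methyl group and a methylene group on it. In the product `C=[C:5]([N+:7](=[CH2:3])[C:8](=C)C)[NH-:6]` the same C8 sits on N7, which is now drawn with a positive formal charge and still with its double bond to C3. N6 keeps its hydrogen and C5 and is drawn with a negative formal charge. The bond C8-N7 forms. The bond N6-C8 breaks. C5 stays bonded to both nitrogens throughout.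

From the structures alone, the forecaster reasoned that a neutral molecule passing into a charge-separated one without any solvent should pay dearly for it. It reasoned that the transition state should therefore stand close to the product side. The forecaster pictured C8 bridging both nitrogens in a four-centre arrangement, and it thought that nothing on C8 could support such a bridge, so the barrier should be high. It argued that the old link of C8 to N6 would have to stretch before C8 could come within bonding reach of N7, so that the breaking bond would change ahead of the forming one. The forecaster thought that the lone pair on N7 would keep the transfer continuous, so it expected one unbroken stage and not a departure with a separate return.

Now the path itself, with two conventions set down beforehand. For the energies, the level is B3LYP-D3(BJ)/def2-SVP in the gas phase and the energies are given in electronic energy, unless something else is named; a barrier is counted from the minimum at the reactant end of the path. For the bonds, by bond order is meant the Wiberg bond order in the IAO basis.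

What to look at near the reactant end is the distance from C8 to each nitrogen: at 1% of the stretch of the path in which the bonds change the electronic energy at B3LYP-D3(BJ)/def2-SVP in the gas phase is 8.0 kcal/mol above the minimum at the reactant end of the path, with C8-N7 at 2.52 Å (bond order 0.01), N6-C8 at 1.44 Å (1.01).

The next thing to locate is the top of the profile. In the calculation, the transition state lies at 64% of the stretch of the path in which the bonds change. There the climb amounts to a barrier in electronic energy above the minimum at the reactant end of the path at B3LYP-D3(BJ)/def2-SVP in the gas phase that comes to 67.9 kcal/mol. A single-point energy on the same geometry yields a barrier in electronic energy above the minimum at the reactant end of the path at ωB97M-V/def2-TZVP//B3LYP-D3(BJ)/def2-SVP in the gas phase that comes to 67.1 kcal/mol. On the height, the blind forecast of 42.0 kcal/mol for the barrier in electronic energy above the minimum at the reactant end of the path at B3LYP-D3(BJ)/def2-SVP in the gas phase lies 25.9 kcal/mol under the calculated value. The blind forecast that the transition state would be late holds: judged by how far the bond changes have come, the transition state is late.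

How do the two bonds stand relative to each other at that top? C8-N7 is further along than N6-C8 at the transition state. Along the whole stretch, C8-N7 is half changed at 54% of the stretch of the path in which the bonds change, and N6-C8 is half changed at 62% of that stretch. Now the sequence. The blind forecast that N6-C8 would change before C8-N7 along the path has the numbers leaning against it: they put C8-N7 ahead, though not by enough on every measure for a firm call.

Beyond the top, the same two distances from C8 are again what to watch: at 76% of the stretch of the path in which the bonds change the electronic energy at B3LYP-D3(BJ)/def2-SVP in the gas phase is 61.4 kcal/mol above the minimum at the reactant end of the path, with C8-N7 at 1.52 Å (bond order 0.87), N6-C8 at 2.07 Å (0.22).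

That leaves the shape of the path: the blind forecast that the path would run in one stage holds: the path has a single stage.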